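In `c1ccc2c(c1)O[BH:1]O2` the boron atom B1 has three neighbours: the hydrogen H1 and two oxygen atoms. Those oxygens belong to a five-membered ring that is fused to a benzene ring. In `[CH:2]#[CH:7]` the carbons C2 and C7 each carry one hydrogen beside the triple bond, and the two ends of that bond are identical as drawn. The step as drawn is `[CH:2]#[CH:7].c1ccc2c(c1)O[BH:1]O2>>c1ccc2c(c1)O[B:1]([CH:2]=[CH2:7])O2`. As drawn, from left to right, this step is a hydroboration of an alkyne by a free monomeric borane, boron and hydrogen adding to one side over four centres. Two bonds form and one breaks. C2-B1 forms, linking the boron atom to one end of the alkyne. C7-H1 forms at the other end, and the hydrogen it takes up is the one that stood on boron, as B1-H1 breaks. The link C2-C7 is a triple bond in the alkyne and a double bond in the product. In `c1ccc2c(c1)O[B:1]([CH:2]=[CH2:7])O2` the boron atom B1 bears a carbon substituent, C2 bears boron and one hydrogen, and C7 bears two hydrogens, one of them the former H1.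

The geometries come from B3LYP-D3(BJ)/def2-SVP; the barriers, electronic energies in the gas phase, count from the separated molecules. The barrier of this step: 30.1 kcal/mol at B3LYP-D3(BJ)/def2-SVP; 35.1 kcal/mol at B3LYP-D3(BJ)/def2-TZVP; the move, +5.0 kcal/mol. In its class 126 steps are computed alike, median move +4.9 kcal/mol; between +3.5 kcal/mol and +6.2 kcal/mol fall eight of ten moves: this step lies inside that span. For a next step computed alike expect the barrier at B3LYP-D3(BJ)/def2-TZVP within 1.4 kcal/mol of its barrier at B3LYP-D3(BJ)/def2-SVP plus the class's median: it held in eight of ten or more of these steps. By themselves this step's two barriers differ by 5.0 kcal/mol; after the median is added the sum, 35.0 kcal/mol, stands 0.1 kcal/mol away, within the allowance. The 126 steps counted include this step.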